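In the methylthio member, `CS[C:10]1=[CH:7][C@@:8]2(C(F)(F)F)[CH:4]=[CH:3][C@@H:1]1[C:11](=O)[O:5]2`, the bridgehead C1 carries a hydrogen and the carbonyl carbon C11, while the opposite bridgehead C8 carries a trifluoromethyl group and the lactone oxygen O5. The methylthio group stands on C10, an alkene carbon joined directly to C1. C10 is double-bonded to C7, and C7 is joined to C8. A second alkene bridge, C3 and C4, links the same two bridgeheads, and C11 with O5 forms the third bridge. The reacting atoms therefore include the neighbour of the varied group, C1, and an atom two bonds away from it, C8.

All four members undergo one reaction, written for the methylthio member as `CS[C:10]1=[CH:7][C@@:8]2(C(F)(F)F)[CH:4]=[CH:3][C@@H:1]1[C:11](=O)[O:5]2>>O=[C:11]=[O:5].CS[c:10]1[cH:1][cH:3][cH:4][c:8](C(F)(F)F)[cH:7]1`. Two bonds break in the same step, C1-C11 and C8-O5. Carbon dioxide leaves, and the six carbons C1, C3, C4, C8, C7 and C10 remain as a benzene ring, with C7 between the trifluoromethyl group on C8 and the varied group on C10.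

The other three members are `O=[C:11]1[O:5][C@@:8]2(C(F)(F)F)[CH:4]=[CH:3][C@@H:1]1[C:10](CO)=[CH:7]2`, the hydroxymethyl member, `C[C:10]1=[CH:7][C@@:8]2(C(F)(F)F)[CH:4]=[CH:3][C@@H:1]1[C:11](=O)[O:5]2`, the methyl member, and `O=[C:11]1[O:5][C@@:8]2(C(F)(F)F)[CH:4]=[CH:3][C@@H:1]1[C:10](C(F)(F)F)=[CH:7]2`, the trifluoromethyl member. They fall into two groups as drawn. In the methylthio member a sulfur atom is attached to C10, and in the other three a carbon atom is. That carbon bears an oxygen and two hydrogens in the hydroxymethyl group, three hydrogens in the methyl group and three fluorines in the trifluoromethyl group. The trifluoromethyl member thus has the same group on C8 and on C10.

The forecaster reasoned that the ring would take on electron-deficient, cation-like character over C1, C10 and C7 at the transition state. It expected that a group on C10 able to donate electrons would lower the barrier, and that a strongly withdrawing group would raise it. The forecaster judged that a sulfur lone pair conjugated with C10 would give the methylthio member the lowest barrier. The methyl group was expected to donate weakly and come next. The forecaster reasoned that the oxygen of the hydroxymethyl group would pull electron density inductively from C10 and leave that member just above methyl. The trifluoromethyl group was expected to destabilize positive character on C10 and C1 and give the highest barrier.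

Barriers are counted from the minimum at the reactant end of the path; unless something else is named they are given in electronic energy, in the gas phase, at ωB97M-V/def2-TZVP//B3LYP-D3(BJ)/def2-SVP.

Now the barriers. The blind forecast that the barriers would rise in the order the methylthio member, the methyl member, the hydroxymethyl member and the trifluoromethyl member holds as far as the calculation tells them apart: in rising order of the barrier in electronic energy above the minimum at the reactant end of the path at ωB97M-V/def2-TZVP//B3LYP-D3(BJ)/def2-SVP in the gas phase: the hydroxymethyl member, 20.2 kcal/mol, and the methylthio member, 20.2 kcal/mol, and the methyl member, 20.3 kcal/mol, about the same; the trifluoromethyl member, 22.0 kcal/mol. That spread amounts to a range of 1.8 kcal/mol between the lowest and the highest value of the barrier in electronic energy above the minimum at the reactant end of the path at ωB97M-V/def2-TZVP//B3LYP-D3(BJ)/def2-SVP in the gas phase in the series. Beside it stands a range of 1.9 kcal/mol between the lowest and the highest value of the barrier in electronic energy above the minimum at the reactant end of the path at B3LYP-D3(BJ)/def2-SVP in the gas phase in the series.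

Which other quantity changes from member to member? The reaction energy comes first. In rising order of the reaction energy in electronic energy between the minima at the two ends of the path at ωB97M-V/def2-TZVP//B3LYP-D3(BJ)/def2-SVP in the gas phase: the trifluoromethyl member, -49.3 kcal/mol, and the hydroxymethyl member, -48.7 kcal/mol, about the same; the methyl member, -47.3 kcal/mol, and the methylthio member, -46.5 kcal/mol, about the same.

The next quantity concerns the breaking bonds themselves. Bond orders are Wiberg bond orders in the IAO basis and charges are IAO charges, at B3LYP-D3(BJ)/def2-SVP. How evenly do the two bonds change at the transition state? In rising order of the synchronicity at the transition state: the methylthio member, 0.65, and the hydroxymethyl member, 0.70, and the methyl member, 0.70, about the same; the trifluoromethyl member, 0.77.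

Each member also has facts of its own. At the transition state of the methylthio member, C8-O5 is further along than C1-C11, and on average the two breaking bonds stand at 39% of their change in bond order at the transition state of the methylthio member. At the transition state of the hydroxymethyl member, C8-O5 is further along than C1-C11, and on average the two breaking bonds stand at 39% of their change in bond order at the transition state of the hydroxymethyl member. For the methyl member, on average the two breaking bonds stand at 39% of their change in bond order at the transition state of the methyl member, and at the transition state of the methyl member, C1-C11 is less advanced than C8-O5. C8-O5 is further along than C1-C11 at the transition state of the trifluoromethyl member, and on average the two breaking bonds stand at 41% of their change in bond order at the transition state of the trifluoromethyl member.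

Where does each transition state stand on its path? The transition state of the methylthio member is early, and the transition state of the hydroxymethyl member is early. The transition state of the methyl member is early, and the transition state of the trifluoromethyl member is central.

O5 leaves with C11 in the carbon dioxide, and its charge can be followed across the members. The calculation finds a charge of -0.41 e on O5 at the transition state of the methylthio member and a charge of -0.40 e on O5 at the transition state of the hydroxymethyl member. Next come a charge of -0.40 e on O5 at the transition state of the methyl member and a charge of -0.39 e on O5 at the transition state of the trifluoromethyl member.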